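`CO[C:1]1=[CH:6][CH:5]=[CH:9][C@@H:4]1[SiH3:2]>>CO[C@@:1]1([SiH3:2])[CH:6]=[CH:5][CH:9]=[CH:4]1`

`O=C[C:1]1=[CH:6][CH:5]=[CH:9][C@H:4]1[SiH3:2]>>O=C[C@:1]1([SiH3:2])[CH:6]=[CH:5][CH:9]=[CH:4]1`

Each of the two reactions drawn here, read from left to right, is a [1,5]-sigmatropic shift of a silyl group around a cyclopentadiene ring.

One change separates the two structures: the group on C1 is a methoxy group in the methoxy member and a formyl group in the formyl member. The rest of the drawing is shared. Each reactant is a five-carbon ring, C1, C6, C5, C9 and C4, with double bonds C1-C6 and C5-C9 and with a silyl group on the saturated ring carbon C4, which also carries a hydrogen. In both members Si2-C1 forms and Si2-C4 breaks. C4-C9 and C6-C5 each rise to a double bond, while C1-C6 and C5-C9 each drop to a single bond. The varied group sits directly on C1, the atom that takes up the silyl group, and C1 is bonded to C4, the atom that gives it up. Each product is again a cyclopentadiene ring, now with C1 saturated and holding both the silyl group and the varied group.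

For either member a barrier is the height above the reactant at its lowest located minimum; all barriers here are electronic energies from one level, B3LYP-D3(BJ)/def2-SVP; the geometries come from the gas phase for both media; a gap is called only where it is larger than 1.0 kcal/mol. In the gas phase, the methoxy member has a barrier of 20.9 kcal/mol and the formyl member one of 17.4 kcal/mol; the formyl member's is the lower by 3.5 kcal/mol. The methoxy member comes to a barrier of 20.9 kcal/mol in a conductor-like polarizable continuum model of acetonitrile, the formyl member to one of 18.1 kcal/mol; the formyl member's is the lower by 2.8 kcal/mol. Set against the gas phase, the conductor-like model of acetonitrile moves the methoxy member's barrier by 0.0 kcal/mol and the formyl member's by +0.7 kcal/mol; taken as the formyl member's barrier less the methoxy member's, the gap is -3.5 kcal/mol in the gas phase and -2.8 kcal/mol in the conductor-like model of acetonitrile, a move of 0.7 kcal/mol. Among 132 counted pairs that 107 reactions of the class form, a single barrier moves by a median of 0.1 kcal/mol, the gap of a pair by a median of 0.2 kcal/mol, signs left aside; eight of ten gaps keep within 0.5 kcal/mol; 98 of the pairs have a gap that is called in the gas phase: in the conductor-like model of acetonitrile the order is kept in 95 of these, turned round in none and too close to call in 3; this pair is one of those counted. As for a further pair of this class, carry the gap over from the gas phase to the conductor-like model of acetonitrile unchanged and allow 0.5 kcal/mol, which covers eight cases of ten; against a gap's 0.2 kcal/mol, a barrier's own median move is 0.1 kcal/mol: no more; what is counted is how the change of medium carries through a pair, not the error of the continuum model. The gap of this pair moves by 0.7 kcal/mol, which lies beyond the 0.5 kcal/mol of eight in ten; the formyl member has the lower barrier in the gas phase and in the conductor-like model of acetonitrile alike: the order holds.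

How often such an estimate holds was counted on some computed cases of the class; for further cases it may hold less often.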